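`Fc1ccccc1[C:4]#[CH:7].C[S:6][OH:9]`

To make: C7-H9 and C4-S6; to break: O9-H9; the reaction as drawn is `Fc1ccccc1[C:4]#[CH:7].C[S:6][OH:9]>>C[S@:6]([C:4](c1ccccc1F)=[CH2:7])=[O:9]`. The step drawn here, read from left to right, is a syn addition of a sulfenic acid to an alkyne over five centres, giving the vinyl sulfoxide. The alkyne is `[CH:7]#[C:4]c1ccccc1F`, a terminal alkyne on a benzene ring: C7 is the end carbon and carries its own hydrogen, while C4 is the inner carbon and carries the ring. The fluorine stands on the ring carbon next to the one holding C4. The partner is `C[S:6][OH:9]`, methanesulfenic acid: S6 bears a methyl group and O9, and O9 bears H9, the one hydrogen on oxygen in this molecule. C7-C4 is drawn triple in the alkyne and double in the product. New in `[CH2:7]=[C:4](c1ccccc1F)[S@@:6](C)=[O:9]`: C4 bears S6 beside the ring, C7 is a methylene end that holds the former H9, and S6 is a stereocentre carrying the methyl group, C4 and O9, with O9 drawn double to it. The geometries come from B3LYP-D3(BJ)/def2-SVP; the barriers, electronic energies in the gas phase, count from the separated molecules. At B3LYP-D3(BJ)/def2-SVP this step's barrier is 5.8 kcal/mol, at ωB97M-V/def2-TZVP 12.9 kcal/mol: a move by +7.1 kcal/mol. The class's own record, 338 steps computed alike: a median move of +6.1 kcal/mol, eight of ten from +5.4 kcal/mol to +6.8 kcal/mol: this step lies over the upper end of that span. On a next step computed alike the B3LYP-D3(BJ)/def2-SVP barrier and the class's median together estimate the barrier that ωB97M-V/def2-TZVP would give, allowance 0.7 kcal/mol: eight of ten or more of the counted steps lay inside. By themselves this step's two barriers differ by 7.1 kcal/mol; adding the median gives 11.9 kcal/mol and leaves 1.0 kcal/mol: outside the allowance. This step is itself among the 338 steps counted.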